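The forecaster had the structures, the bonds that change, the level, the medium and the question in front of it, and it had no number from the calculation. The drawing it worked from is this: `c1ccc([C:9]#[N+:3][CH2-:5])cc1.Fc1ccc([C:1]#[CH:2])cc1>>Fc1ccc([C:1]2=[CH:2][C:9](c3ccccc3)=[N:3][CH2:5]2)cc1`. As drawn, from left to right, this step is a 1,3-dipolar cycloaddition of a nitrile ylide to an alkyne. Partner A is `[CH2-:5][N+:3]#[C:9]c1ccccc1`, which bears N3, C5 and C9, and partner B is `[CH:2]#[C:1]c1ccc(F)cc1`, which bears C1 and C2.

Reading the drawing is easy enough. In partner A the methylene carbon C5 carries the negative formal charge, N3 carries the positive one, and C9 bears the plain phenyl ring. In partner B the fluorophenyl ring sits on C1, and C2 is the terminal carbon with its hydrogen. The new bonds are C9-C2 and C5-C1. The product is drawn with a five-membered ring, with a double bond between C1 and C2 and a double bond between C9 and N3. What the structures leave open are three things: how high the climb to the transition state is, how far apart the joining atoms stand there, and how much of the way the saddle point lies.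

On the climb, the forecaster reasoned that the carbanion at C5 would make partner A highly reactive. Then it reasoned that the fluorine would pull electron density from the alkyne and would make it slightly more electrophilic. The forecaster inferred a figure for the barrier from these two points. On the distances, the forecaster expected C5 to lead the attack because it saw C5 as the nucleophilic end, probably mistakenly, since in a nitrile ylide of this kind that end is usually the nitrile carbon, C9. It reasoned that C9-C2 would lag because the phenyl group would shield C9 and because, on its view of the nucleophilic end, C9 would be less engaged electronically. The forecaster concluded that C5-C1 would be the shorter distance at the transition state and that C9-C2 would be the longer one. The forecaster thought that both distances would still be long compared with the final single bonds. It argued that forming two sigma bonds from pi bonds would release so much energy that the saddle point should arrive well before the ring closes. The forecaster concluded that the transition state would be early.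

Now to the calculation. The level is M06-2X/def2-TZVP//B3LYP-D3(BJ)/def2-SVP in the gas phase and the energies are given in enthalpy, unless something else is named; a barrier is counted from the separated molecules. The optimised saddle point has a single imaginary frequency of 291i cm-1, and along the path the bonds change in one stage. The step as a whole comes with a reaction energy of -88.0 kcal/mol in enthalpy between the separate, relaxed molecules of the two sides at M06-2X/def2-TZVP//B3LYP-D3(BJ)/def2-SVP in the gas phase. To see what the climb is made of, the two partners can be bent into their saddle-point shapes and then brought together. The 8.9 kcal/mol of electronic energy to distort partner A, the 5.7 kcal/mol of electronic energy to distort partner B and the electronic interaction energy of -9.7 kcal/mol between them add up to the barrier of 4.9 kcal/mol in electronic energy above the separated molecules at B3LYP-D3(BJ)/def2-SVP in the gas phase. For the step itself the calculation arrives at a barrier in enthalpy above the separated molecules at M06-2X/def2-TZVP//B3LYP-D3(BJ)/def2-SVP in the gas phase that comes to 9.1 kcal/mol. The blind forecast of 8.0 kcal/mol for the barrier in enthalpy above the separated molecules at M06-2X/def2-TZVP//B3LYP-D3(BJ)/def2-SVP in the gas phase came out 1.1 kcal/mol too low, which counts as a hit.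

Next comes the geometry of the saddle point, where the phenyl-bearing carbon meets the terminal alkyne carbon with a C9-C2 distance of 2.34 Å at the transition state. The forecast of 2.65 Å for C9-C2 came out 0.31 Å too long. The methylene carbon meets the aryl-bearing alkyne carbon with a C5-C1 distance of 2.64 Å. The forecast of 2.25 Å for C5-C1 came out 0.39 Å too short. In the product ring the same two pairs stand with a C9-C2 distance of 1.47 Å at the product end of the path and a C5-C1 distance of 1.51 Å.

How the electrons are shared out comes next. By bond order is meant the Wiberg bond order in the IAO basis, by charge the IAO charge, at B3LYP-D3(BJ)/def2-SVP. On the orbitals, the gap from the HOMO of partner B to the LUMO of partner A at B3LYP-D3(BJ)/def2-SVP, 5.0 eV, is larger than the gap from the HOMO of partner A to the LUMO of partner B at B3LYP-D3(BJ)/def2-SVP, 4.3 eV. Charge at the saddle point goes from one partner to the other: partner A has given up 0.16 e of charge at the transition state, and partner B has taken up 0.16 e of charge at the transition state. Bond by bond, the forming links show a bond order of 0.24 for C9-C2 at the transition state and a bond order of 0.16 for C5-C1. The alkyne bond and the bond from N3 to the methylene carbon stand with a bond order of 2.59 for C2-C1 and a bond order of 1.50 for C5-N3. How far have the new bonds come? C9-C2 has made 22% of its change in bond order, and C5-C1 has made 15% of its change in bond order. On average the two forming bonds stand at 19% of their change in bond order. The blind forecast that the transition state would be early holds: the transition state is early.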